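`C[C:10]([CH3:5])=[CH:7][N-:2][N+:9]#[C:4]c1ccc([N+](=O)[O-])cc1`

H5-C4 has to be made and H5-C5 has to be broken in `C[C:10]([CH3:5])=[CH:7][N-:2][N+:9]#[C:4]c1ccc([N+](=O)[O-])cc1>>C[C:10](=[CH2:5])/[CH:7]=[N:2]\[N:9]=[CH:4]\c1ccc([N+](=O)[O-])cc1`. As drawn, from left to right, this step is a [1,6] shift of hydrogen from a methyl group, cis to the dipole on the far carbon of the vinyl group, to the nitrile carbon of an N-vinyl nitrile imine, giving an azine. This shift is one of two rival steps of this nitrile imine, and this calculation does not show it to beat the other, ring closure to a 4H-pyrazole.

What is the reactant? It is an open chain with a single benzene ring at one end. C10 carries two methyl groups, and one of them is C5 with its three hydrogens, H5 among them. A double bond joins C10 to C7, and C7 bears one hydrogen. From C7 the chain runs on to N2, which carries a formal negative charge, and then to N9, which carries a formal positive charge. A triple bond joins N9 to C4. C4 bears no hydrogen; its substituent is the benzene ring, with a nitro group para to C4.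

How far apart are the two carbons that share H5? Four atoms lie between C5 and C4: C10, C7, N2 and N9.

What is the product? It is the azine, with no formal charge on N2 or N9. C5 is a methylene end with two hydrogens, attached to C10, which bears the other methyl group. C4 holds the former H5 beside the benzene ring.

Which other bonds differ between the two drawings? C5-C10 rises to a double bond, and C7-N2 rises to a double bond. C10-C7 drops to a single bond. N9-C4 is triple in the reactant and double in the product.

Each reaction energy is taken between the reactant and the product, each at its lowest located minimum; the energies are electronic, in the gas phase; the two levels differ in how the energy is computed, not in the structures: the geometries are those of B3LYP-D3(BJ)/def2-SVP. From B3LYP-D3(BJ)/def2-SVP to B3LYP-D3(BJ)/def2-TZVP this step's reaction energy goes from -19.2 kcal/mol to -20.3 kcal/mol: the reaction energy shifts by -1.1 kcal/mol. Over 99 counted steps of this class, the median shift is -1.4 kcal/mol and eight of ten fall between -1.9 kcal/mol and -0.7 kcal/mol; among those counted, this step lies inside that span. With a further step of this class in hand, its reaction energy at B3LYP-D3(BJ)/def2-SVP less 1.4 kcal/mol stands for the one at B3LYP-D3(BJ)/def2-TZVP, allowing 0.7 kcal/mol, that span's farthest reach from its median; what the margin covers is the shift's spread among the counted steps, not the error of either level. Worked on this step, -19.2 kcal/mol less 1.4 kcal/mol makes -20.6 kcal/mol; the value computed at B3LYP-D3(BJ)/def2-TZVP is -20.3 kcal/mol, a gap of 0.3 kcal/mol, inside the margin; without the median shift the two values lie 1.1 kcal/mol apart.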